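Which bonds have to be made and broken in `N#C[C:1]#[N+:9][O-:2].COC(=O)[C:7](OC(C)=O)=[CH2:6]>>COC(=O)[C@@:7]1(OC(C)=O)[C:1](C#N)=[N:9][O:2][CH2:6]1`? Two bonds form, C1-C7 and O2-C6, and no bond breaks outright. What gives way instead? C1-N9 drops to a double bond, from the triple bond you see on the left, and C7-C6 drops to a single bond. Count the drawn bonds: two new ones, and one bond taken from each of two multiple bonds, so the tally balances.

Now take the partners one at a time. On the left stands `N#C[C:1]#[N+:9][O-:2]`, a chain of C1, N9 and O2 with a cyano group on C1. N9 carries a formal plus, O2 carries a formal minus, and N9-O2 is drawn as a single bond. What about the other partner? `[CH2:6]=[C:7](OC(C)=O)C(=O)OC` has its carbon-carbon double bond at C7-C6. C6 is a methylene end with two hydrogens. C7 carries two groups: an acetoxy group, attached through oxygen, and a methyl ester group, attached through its carbonyl carbon. The cyano, acetoxy and ester groups all reach the product as drawn at the start.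

Which end of the chain meets which end of the double bond? The product tells you: O2 joins the methylene end C6, and C1 joins C7, the carbon with the two groups. Walk round the new ring: C7, C1, N9, O2, C6 and back to C7, five atoms in all. What has become of each atom? C1 keeps its cyano group and has a double bond to N9. N9 and O2 carry no formal charge in the product, and O2 now bridges N9 and C6. C6 is a ring methylene. C7 has four neighbours, C1, C6, the acetoxy oxygen and the ester carbon, and it is drawn with one definite configuration.

Between the two sides lies a saddle point, where the reacting atoms form a ring of five atoms and the methyl ester's carbonyl group is s-cis to the C7-C6 double bond. How high is it?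

Each number in a solvent rests on single points at the gas-phase geometries, in electronic energy at B3LYP-D3(BJ)/def2-SVP, and is set against the gas phase; the barrier is counted from the complex of the two partners; up to 0.5 kcal/mol counts as about the same. For this step the calculation gives a barrier of 18.4 kcal/mol in the gas phase. With the conductor-like model, acetonitrile raises the barrier by 0.2 kcal/mol; toluene raises it by 0.1 kcal/mol: both count as about the same as in the gas phase. With SMD, acetonitrile raises the barrier by 0.1 kcal/mol; toluene raises it by 0.3 kcal/mol: both count as about the same as in the gas phase. Which of the two continuum models is used, the conductor-like one or SMD, moves the barrier by no more than 0.5 kcal/mol for either solvent. The charges are IAO charges. The labelled atoms are C1, N9 and O2 of the chain and C6 and C7 of the double bond: C1-C7 and O2-C6 form there, C1-N9 drops to a double bond, C7-C6 drops to a single bond, and N9-O2 is drawn single on both sides. Signs aside, the labelled atoms bear 0.23 e less charge at the transition state than at the reactant end of the path. In every 100 steps computed alike whose labelled atoms bear over 0.10 e less charge, signs aside, at the transition state, acetonitrile in the conductor-like model lowers the barrier in 31, raises it in 33 and leaves it about the same in 36: this step belongs to the 36 with about the same barrier; in SMD acetonitrile leaves this step's barrier about the same.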